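`CC(=O)c1ccc([C@H:5]2[CH:9]=[CH:4][CH2:8][O:2][S@:6]2=O)cc1>>CC(=O)c1ccc(/[CH:5]=[CH:9]/[CH:4]=[CH2:8])cc1.O=[S:6]=[O:2]`

`O=[S@@:6]1[O:2][CH2:8][CH:4]=[CH:9][C@@H:5]1c1ccco1>>O=[S:6]=[O:2].c1coc(/[CH:5]=[CH:9]/[CH:4]=[CH2:8])c1`

As drawn, from left to right, either reaction is a retro-hetero-Diels-Alder loss of sulfur dioxide from a sultine to a diene.

The one change between the two structures is the group on C5: the 4-acetylphenyl member carries a benzene ring with an acetyl group para to C5, and the 2-furyl member carries a furan ring joined to C5 through the carbon next to the furan oxygen. The rest of the drawing is common to both members. Each reactant is a six-membered ring of four carbons, one sulfur and one oxygen, running C5, C9, C4, C8, O2, S6 and back to C5. C9-C4 is the double bond of this ring, C8 is a methylene carbon, and S6 also carries an oxygen outside the ring. C5 holds one hydrogen and the varied group besides its two ring bonds, to C9 and S6. In both members two bonds break, C5-S6 and C8-O2. C5-C9 rises to a double bond. C9-C4 drops to a single bond. C4-C8 rises to a double bond. O2-S6 rises to a double bond. The varied group sits directly on C5, an atom of the breaking C5-S6 bond. The products of each member are sulfur dioxide, built from S6, O2 and the oxygen outside the ring, and an open-chain diene with the carbon chain C5, C9, C4, C8, which ends in a methylene group at C8 and bears the varied group at C5.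

For either member a barrier is the height above the reactant at its lowest located minimum; no structure is optimised anew for either level: the geometries are those of B3LYP-D3(BJ)/def2-SVP; electronic energy and the gas phase hold for every barrier here; which barrier is the lower is said only for gaps over 1.0 kcal/mol. For the 4-acetylphenyl member the barrier at B3LYP/def2-SVP is 17.9 kcal/mol, for the 2-furyl member it is 16.4 kcal/mol: the two lie 1.5 kcal/mol apart, and the 2-furyl member has the lower barrier. The barriers at B3LYP-D3(BJ)/def2-SVP are 18.1 kcal/mol for the 4-acetylphenyl member and 16.8 kcal/mol for the 2-furyl member, a gap of 1.3 kcal/mol with the 2-furyl member as the lower. With the change of level the 4-acetylphenyl member's barrier moves by +0.2 kcal/mol and the 2-furyl member's by +0.4 kcal/mol: the gap (the 2-furyl member's barrier less the 4-acetylphenyl member's) goes from -1.5 kcal/mol to -1.3 kcal/mol and so moves by 0.2 kcal/mol. For the 240 pairs counted in this class, which 221 reactions make up, 0.4 kcal/mol is the median size of a barrier's move and 0.2 kcal/mol that of a gap's; eight of ten gaps move by 0.6 kcal/mol or less; 113 of the pairs have a gap that is called at B3LYP/def2-SVP: at B3LYP-D3(BJ)/def2-SVP the order is kept in 105 of these, turned round in none and too close to call in 8; the count holds this pair too. For a further pair of this class, the gap at B3LYP/def2-SVP carries over to B3LYP-D3(BJ)/def2-SVP as it is, within 0.6 kcal/mol in eight cases of ten; against a gap's 0.2 kcal/mol, a barrier's own median move is 0.4 kcal/mol: twice as much or more; what is counted is how the change of level carries through a pair, not the error of either level. This pair's own move of the gap, 0.2 kcal/mol, lies within the 0.6 kcal/mol of eight in ten; the order of the two holds, with the 2-furyl member the lower at B3LYP/def2-SVP as at B3LYP-D3(BJ)/def2-SVP.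

How often such an estimate holds was counted on some computed cases of the class; for further cases it may hold less often.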